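Question: how does the step `C#[C:8][CH2:4][OH:3].C=C(C)[C:6](O)=[O:5]>>[O:3]=[CH2:4].C#[C:8][C:6](O)(C(=C)C)[OH:5]` run along its path, where does its transition state lie, and how high is its barrier?

Start with the structures as drawn. In `C#[C:8][CH2:4][OH:3]` the carbon C4 is a methylene group that carries the hydroxyl oxygen O3 on one side and the alkyne carbon C8 on the other; H3 is the hydroxyl hydrogen. In `C=C(C)[C:6](O)=[O:5]` the carbon C6 is the carboxyl carbon: it bears the carbonyl oxygen O5, a hydroxyl group and an isopropenyl group. Two bonds form and two break. C8-C6 forms and O5-H3 forms, while C4-C8 breaks and O3-H3 breaks. C4-O3 rises to a double bond, and C6-O5 drops to a single bond. The products are `C=O` and `C#[C:8][C:6](O)([OH:5])C(=C)C`, in which C6 carries two hydroxyl groups, the alkynyl group and the isopropenyl group. The reacting atoms form a ring of six atoms at the transition state.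

What would one expect from these structures alone? The forecaster reasoned that the cost lies in cleaving the strong bond between the alkyne carbon and the methylene carbon. It reasoned that an alkynyl group should migrate poorly between two carbons, and that the conjugated carboxyl carbon would be a reluctant place to receive it. The passage of hydrogen between the two oxygens was expected to be easy and to carry none of the cost. On the whole the forecaster expected a high barrier. The forecaster judged the step to be thermoneutral or energy-demanding, so the transition state should sit toward the product side. The forecaster pictured the old carbon-carbon bond loosening as the new one tightens, and it thought that neither would lead. The forecaster thought that nothing pointed to a hidden intermediate, so the path should run in one stage.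

Now the path itself. Two conventions come in here: energies are given in electronic energy at B3LYP-D3(BJ)/def2-SVP in the gas phase, unless something else is named, and a barrier is counted from the complex of the two partners, and by bond order is meant the Wiberg bond order in the IAO basis.

Look at the hydrogen H3 between its two oxygens, and then at C8 between its two carbons: at 48% of the stretch of the path in which the bonds change the electronic energy at B3LYP-D3(BJ)/def2-SVP in the gas phase is 54.3 kcal/mol above the complex of the two partners, with C8-C6 at 2.08 Å (bond order 0.24), O5-H3 at 1.06 Å (0.61), C4-C8 at 1.65 Å (0.86), O3-H3 at 1.51 Å (0.25). As for the sequence of hydrogen and carbon, along the path O3-H3 changes before C8-C6, and along the path O5-H3 changes before C4-C8. The two carbon-carbon bonds set against each other: the blind forecast that the two bonds would change together along the path has the numbers leaning against it: the bond orders put the forming of C8-C6 slightly ahead of the breaking of C4-C8, though not by enough on every measure for a firm call.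

Where is the top of the profile? The transition state comes at 64% of the stretch of the path in which the bonds change. On its position, the blind forecast that the transition state would be late holds: judged by how far the bond changes have come, the transition state is late. The climb to that point comes out as a 63.9 kcal/mol barrier in electronic energy above the complex of the two partners at B3LYP-D3(BJ)/def2-SVP in the gas phase. A single-point energy on the same geometry yields a 67.5 kcal/mol barrier in electronic energy above the complex of the two partners at ωB97M-V/def2-TZVP//B3LYP-D3(BJ)/def2-SVP in the gas phase. The blind forecast of 50.0 kcal/mol for the barrier in electronic energy above the complex of the two partners at B3LYP-D3(BJ)/def2-SVP in the gas phase came out 13.9 kcal/mol too low.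

Beyond the top, the thing to look at is C8 and its two carbon neighbours C4 and C6: at 77% of the stretch of the path in which the bonds change the electronic energy at B3LYP-D3(BJ)/def2-SVP in the gas phase is 59.5 kcal/mol above the complex of the two partners, with C8-C6 at 1.69 Å (bond order 0.76), O5-H3 at 0.98 Å (0.76), C4-C8 at 2.00 Å (0.35), O3-H3 at 1.73 Å (0.10).

What remains is the shape of the whole path: the blind forecast that the path would run in one stage does not hold: the path runs in two stages through a single transition state, with no minimum between them.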